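At the reactant end of the path two separate molecules face each other: `[CH2:4]=[N+:1]=[N-:9]`, a chain of three heavy atoms running from the methylene carbon C4 through N1 to the terminal nitrogen N9, and `CC(C)(C)/[CH:2]=[CH:3]/[N+](=O)[O-]`, an alkene in which C2 carries the tert-butyl group and C3 carries the nitro group. The product, `CC(C)(C)[C@@H:2]1[CH2:4][N:1]=[N:9][C@H:3]1[N+](=O)[O-]`, is a ring of five atoms as drawn, in which C4 is attached to C2 and N9 to C3. Two bonds form: C4-C2 is a new bond between the methylene end and the carbon bearing the tert-butyl group, and N9-C3 is a new bond between the terminal nitrogen and the carbon bearing the nitro group. Within the frame of the ring, C2-C3 drops to a single bond and C4-N1 drops to a single bond, while N1 and N9 remain joined by a double bond in the drawing. The reacting atoms C4, N1, N9, C3 and C2 close a ring of five at the transition state.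

The drawings leave several things open. Does the path pass through an intermediate? Where on it does the transition state lie? How high is the barrier? Which of the two new bonds has come further at the top?

Two conventions are needed for what comes next. For energies, unless something else is named, an energy here is an electronic energy at B3LYP-D3(BJ)/def2-SVP in the gas phase, and a barrier is counted from the complex of the two partners. For the bonds, the bond orders are of Wiberg's kind, in the IAO basis and the charges are IAO charges.

On the overall form of the path, the path runs in one stage. The two contacts to watch on the climb are those between C4 and C2 and between N9 and C3. In the calculation, 26% into the stretch of the path in which the bonds change, the electronic energy at B3LYP-D3(BJ)/def2-SVP in the gas phase stands at 12.1 kcal/mol above the complex of the two partners; C4-C2 is 2.36 Å long (bond order 0.21), N9-C3 is 2.58 Å long (0.10).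

The next matter is the position of the top. According to the computed path, the transition state lies at 40% of the stretch of the path in which the bonds change, and judged by how far the bond changes have come, the transition state is early. The height found there is a barrier of 14.4 kcal/mol in electronic energy above the complex of the two partners at B3LYP-D3(BJ)/def2-SVP in the gas phase. A single-point evaluation on the same geometries yields a barrier of 15.3 kcal/mol in electronic energy above the complex of the two partners at ωB97M-V/def2-TZVP//B3LYP-D3(BJ)/def2-SVP in the gas phase.

How do the two new bonds compare at this geometry? By the computed bond orders, at the transition state, C4-C2 is further along than N9-C3. Their progress along the path can be located for each bond separately: C4-C2 reaches half of its change at 44% of the stretch of the path in which the bonds change, and N9-C3 reaches half of its change at 64% of that stretch.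

What remains is the product end, where the quantities to inspect are again the two ring-closing distances and the energy relative to the starting complex. In the computed profile, 97% into the stretch of the path in which the bonds change, the electronic energy at B3LYP-D3(BJ)/def2-SVP in the gas phase stands at 17.9 kcal/mol below the complex of the two partners; C4-C2 is 1.56 Å long (bond order 0.96), N9-C3 is 1.68 Å long (0.84).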